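On the left of `COC(=O)c1ccc([C:8]#[N+:6][C-:9](C)[CH:1]=[CH2:3])cc1>>COC(=O)c1ccc([C:8]2=[N:6][C:9](C)=[CH:1][CH2:3]2)cc1`, C8 carries a benzene ring with an ester group at the para position, and C9 carries a methyl group and a vinyl group made up of C1 and C3. As drawn, from left to right, this step is a 1,5-electrocyclisation of a C-vinyl nitrile ylide. The reactant has an open chain of five atoms, running C8, N6, C9, C1, C3. C8 is joined to N6 by a triple bond, and N6 holds the formal positive charge. C9 holds the formal negative charge, and its three bonds run to N6, to the methyl carbon and to C1. C1 bears one hydrogen and is double-bonded to C3, a methylene end with two hydrogens. The chain ends in C8 on one side and C3 on the other, and these two atoms are unconnected in the reactant. In this step the new bond C8-C3 forms. The triple bond C8-N6 drops to a double bond, C1-C3 drops to a single bond, and C9-C1 rises to a double bond. The product is a five-membered ring of four carbons and one nitrogen, with no formal charges: C8 now bears the benzene ring, the double bond to N6 and the ring methylene C3. Counted from the reactant at its lowest located minimum: electronic energies, gas phase, geometries from B3LYP-D3(BJ)/def2-SVP throughout. This step's barrier is 13.1 kcal/mol at B3LYP/def2-SVP and 11.6 kcal/mol at B3LYP-D3(BJ)/def2-SVP: it moves by -1.5 kcal/mol. In its class the 145 steps computed alike have a median move of -1.1 kcal/mol; eight of ten are found in the span from -2.5 kcal/mol to -0.3 kcal/mol: this step lies inside that span. Here the allowance outweighs the class's median move, -1.1 kcal/mol; on a next step computed alike the B3LYP/def2-SVP barrier and the class's median together estimate the barrier that B3LYP-D3(BJ)/def2-SVP would give, allowance 1.4 kcal/mol: in the class itself that held for eight of ten or more of the steps. This step's own barriers, 13.1 kcal/mol at B3LYP/def2-SVP and 11.6 kcal/mol at B3LYP-D3(BJ)/def2-SVP, differ by 1.5 kcal/mol; the median puts the sum at 12.0 kcal/mol, a distance of 0.4 kcal/mol: within the allowance. This step is not among the 145 steps counted.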